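The question is how high the barrier of the step `CO/[CH:3]=[CH:4]/[CH:2]=[CH2:5].O=C1C=CC(=O)[CH:9]=[C:7]1Cl>>CO[C@H:3]1[CH:4]=[CH:2][CH2:5][C@:7]2(Cl)C(=O)C=CC(=O)[C@H:9]12` stands, and what that number does when the level of theory is changed.

C3 carries the methoxy group and stands at one end of the chain C3, C4, C2, C5, whose other end, C5, is a methylene end. C7 carries the chlorine and is bonded to a carbonyl carbon. C9 carries a hydrogen and is bonded to the other carbonyl carbon. C7 and C9 are joined by a double bond in a six-membered ring that holds both carbonyl groups.

As drawn, from left to right, this step is a Diels-Alder reaction.

The new bonds are C5-C7 and C3-C9. C7-C9 drops to a single bond, as do C5-C2 and C4-C3, while C2-C4 rises to a double bond. The product has a new six-membered ring through C3, C4, C2, C5, C7 and C9, and this ring shares C7 and C9 with the old one. The transition state is exo.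

From the structures the forecaster reasoned that the methoxy group pushed electron density onto C5. The forecaster judged the ring partner strongly electron-poor because both carbons of the reacting double bond were conjugated to carbonyl groups and C7 bore a chlorine. The forecaster expected that pairing to keep the barrier down. The forecaster reasoned that two carbon-carbon pi bonds were traded for two sigma bonds, so the step should be strongly downhill. It thought the new quaternary centre bearing chlorine and the lost conjugation in the ring would take away some of that energy.

The setting, unless another is named: electronic energy, ωB97M-V/def2-TZVP//B3LYP-D3(BJ)/def2-SVP, the gas phase, with a barrier measured from the separated molecules.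

For this saddle point the calculation arrives at a barrier that comes to 16.7 kcal/mol in electronic energy above the separated molecules at ωB97M-V/def2-TZVP//B3LYP-D3(BJ)/def2-SVP in the gas phase.

The blind forecast of 13.0 kcal/mol for the barrier in electronic energy above the separated molecules at ωB97M-V/def2-TZVP//B3LYP-D3(BJ)/def2-SVP in the gas phase lies 3.7 kcal/mol under the calculated value.

On the level of theory, keeping the structures of the saddle point and of the minima on both sides as B3LYP-D3(BJ)/def2-SVP gave them, the barrier in electronic energy above the separated molecules in the gas phase is 9.9 kcal/mol at B3LYP-D3(BJ)/def2-SVP, 12.6 kcal/mol at M06-2X/6-31G(d), 14.2 kcal/mol at ωB97X-D/def2-SVP and 16.7 kcal/mol at ωB97M-V/def2-TZVP.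

Taken against the level of the geometry, in electronic energy in the gas phase, the change from B3LYP-D3(BJ)/def2-SVP to M06-2X/6-31G(d)//B3LYP-D3(BJ)/def2-SVP raises the barrier, counted from the separated molecules, by 2.7 kcal/mol.

Against that same reference, in electronic energy in the gas phase, the change from B3LYP-D3(BJ)/def2-SVP to ωB97X-D/def2-SVP//B3LYP-D3(BJ)/def2-SVP raises the barrier, counted from the separated molecules, by 4.3 kcal/mol.

What remains is where the step leads.

The path ends at a reaction energy that comes to -34.9 kcal/mol in electronic energy between the minima at the two ends of the path at ωB97M-V/def2-TZVP//B3LYP-D3(BJ)/def2-SVP in the gas phase.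

The geometry's own level has a reaction energy that comes to -28.1 kcal/mol in electronic energy between the minima at the two ends of the path at B3LYP-D3(BJ)/def2-SVP in the gas phase.

The separated species show a reaction energy that comes to -39.7 kcal/mol in electronic energy between the separate, relaxed molecules of the two sides at ωB97M-V/def2-TZVP//B3LYP-D3(BJ)/def2-SVP in the gas phase.

The blind forecast of -28.0 kcal/mol for the reaction energy in electronic energy between the separate, relaxed molecules of the two sides at ωB97M-V/def2-TZVP//B3LYP-D3(BJ)/def2-SVP in the gas phase lies 11.7 kcal/mol over the calculated value.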